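Notes to self on the ring opening `C=[C:3]1[CH:7]=[N:9][CH:2]=[CH:5]1>>C=[C:3]=[CH:5][CH:2]=[N+:9]=[CH-:7]`. Start with what the drawing shows. The reactant `C=[C:3]1[CH:7]=[N:9][CH:2]=[CH:5]1` is a ring of five atoms: C3, C7, N9, C2 and C5. C3 carries a methylene group outside the ring and is joined inside the ring to C7 on one side and to C5 on the other. C7 is drawn with a double bond to N9. C2 is drawn with a double bond to C5 and a single bond to N9.

In the product `C=[C:3]=[CH:5][CH:2]=[N+:9]=[CH-:7]` the ring is gone. C3-C7 breaks, and that is the only bond as drawn that is cut. C3-C5 rises to a double bond, so C3 now holds two double bonds, one to the outside methylene carbon and one to C5. C2-C5 drops to a single bond. C2-N9 rises to a double bond. N9 is drawn with a positive formal charge and C7, now a chain end, with a negative one.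

What would one expect from the structures alone? The forecaster reasoned that the open chain, with its separated charges next to a cumulated carbon, should lie high above the ring. It reasoned that a bond-breaking step with such a costly product should have a saddle point that looks like the product, so the guess was a late transition state. The forecaster pictured the cleavage and the rearrangement of the double bonds going through a single saddle, and it expected no intermediate on the way. The forecaster argued that cutting a carbon-carbon single bond to make a dipole should be expensive, and it guessed a barrier accordingly.

Now the path itself. Two conventions to fix up front: unless something else is named, an energy here is an electronic energy at B3LYP-D3(BJ)/def2-SVP in the gas phase, and a barrier is counted from the minimum at the reactant end of the path, and bond orders are Wiberg bond orders in the IAO basis.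

The thing to watch is the bond being cut, and where the top of the profile sits relative to its stretching. In the calculation, 74% into the stretch of the path in which the bonds change, the electronic energy at B3LYP-D3(BJ)/def2-SVP in the gas phase stands at 65.1 kcal/mol above the minimum at the reactant end of the path; C3-C7 is 2.44 Å long (bond order 0.26). That point is the saddle: the transition state comes at 74% of the stretch of the path in which the bonds change. On the position, the blind forecast that the transition state would be late holds: judged by how far the bond changes have come, the transition state is late.

Next, look at the far end of the stretch, where the chain is close to its final shape, and check what remains of the contact between the two former neighbours. There, 98% into the stretch of the path in which the bonds change, the electronic energy at B3LYP-D3(BJ)/def2-SVP in the gas phase stands at 62.6 kcal/mol above the minimum at the reactant end of the path; C3-C7 is 2.72 Å long (bond order 0.13).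

How many stages does the profile have? The blind forecast that the path would run in one stage holds: the path runs in one stage.

Finally the height. The path's own level yields a barrier in electronic energy above the minimum at the reactant end of the path at B3LYP-D3(BJ)/def2-SVP in the gas phase that comes to 65.1 kcal/mol. A single-point check on the same geometries has a barrier in electronic energy above the minimum at the reactant end of the path at ωB97M-V/def2-TZVP//B3LYP-D3(BJ)/def2-SVP in the gas phase that comes to 70.1 kcal/mol. As for the number put forward in advance, the blind forecast of 48.0 kcal/mol for the barrier in electronic energy above the minimum at the reactant end of the path at B3LYP-D3(BJ)/def2-SVP in the gas phase lies 17.1 kcal/mol under the calculated value.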